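Two molecules meet in each reaction. One is a ketene, `[CH2:8]=[C:1]=O` in the hydrogen member and `O=[C:1]=[CH:8]Br` in the bromo member. The other is in both cases the same five-membered cyclic enol ether, `[CH:3]1=[CH:7]OCC1`. In the ketene, C1 carries the oxygen and C8 is the terminal carbon. In the ring, C7 is bonded to the ring oxygen and C3 is its neighbour across the double bond.

What has to happen? C1-C3 forms and C8-C7 forms, and a four-membered ring with a ketone in it results, fused to the oxygen ring, as in `O=C1C[C@H]2OCC[C@@H]12`.

Where does the change sit? The varied group stands on C8, an atom that itself takes on a new bond.

What would one say from the structures alone? The forecaster reasoned that C3 would attack C1 and that negative charge would gather on the ketene oxygen and on C8. It thought that a bromine on C8 should pull electrons inductively, and that this should make the ketene a stronger electrophile. The forecaster argued that the bromine would also steady the charge on C8. Any penalty from its size was expected to count for little against this gain. The forecaster expected the bromo member to have the lower barrier, by a clear margin.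

For the energies, the level is ωB97M-V/def2-TZVP//B3LYP-D3(BJ)/def2-SVP in the gas phase and the energies are given in electronic energy, unless something else is named; a barrier is counted from the separated molecules. As to which member comes out below, the blind forecast that the bromo member would have the lower barrier holds: the barrier in electronic energy above the separated molecules at ωB97M-V/def2-TZVP//B3LYP-D3(BJ)/def2-SVP in the gas phase for the bromo member, 6.4 kcal/mol, is lower than that for the hydrogen member, 15.7 kcal/mol.

How wide is the gap? In the calculation, the barrier in electronic energy above the separated molecules at ωB97M-V/def2-TZVP//B3LYP-D3(BJ)/def2-SVP in the gas phase of the bromo member lies 9.3 kcal/mol below that of the hydrogen member. On its size, the blind forecast of 3.0 kcal/mol for the gap by which the bromo member would lie below the other, both barriers taken in electronic energy above the separated molecules at ωB97M-V/def2-TZVP//B3LYP-D3(BJ)/def2-SVP in the gas phase, came out 6.3 kcal/mol too small.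

Which bond is further on at each saddle point? Here charges are IAO charges and bond orders are Wiberg bond orders in the IAO basis, at B3LYP-D3(BJ)/def2-SVP. For the parent ketene, C1-C3 is further along than C8-C7 at the transition state of the hydrogen member. Likewise, at the transition state of the bromo member, C1-C3 is further along than C8-C7.

How evenly do the bonds change? The computed indices say that the synchronicity at the transition state of the bromo member, 0.28, is smaller than that at the transition state of the hydrogen member, 0.46.

What charge sits on the reacting atoms? On the substituted carbon, the charge on C8 at the transition state of the hydrogen member, -0.46 e, is more negative than that at the transition state of the bromo member, -0.41 e. For the remaining three atoms, the two members are about the same in the charge on C1, the charge on C3 and the charge on C7, all at the transition state.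

Where does each step end? Product against reactants, the reaction energy in electronic energy between the separate, relaxed molecules of the two sides at ωB97M-V/def2-TZVP//B3LYP-D3(BJ)/def2-SVP in the gas phase for the hydrogen member, -25.9 kcal/mol, is higher than that for the bromo member, -33.5 kcal/mol.

Where along the way does each saddle point lie? By the bond orders, the transition state of the hydrogen member is central, and the transition state of the bromo member is early. In figures, the mean share of their change in bond order that the two forming bonds have made at the transition state of the bromo member, 30%, is smaller than that at the transition state of the hydrogen member, 49%.

In this pair the lower barrier in electronic energy above the separated molecules at ωB97M-V/def2-TZVP//B3LYP-D3(BJ)/def2-SVP in the gas phase goes with the smaller mean share of their change in bond order that the two forming bonds have made at the transition state.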